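A: The forecaster saw the structures, the bonds that change, the level and the medium, and it saw no number of the calculation. The step is `Cc1ccc([C:7]2=[CH:3][CH2:1][S:9](=O)(=O)[CH2:6]2)cc1>>Cc1ccc([C:7]([CH:3]=[CH2:1])=[CH2:6])cc1.O=[S:9]=O`.

B: What can anyone read off that drawing?

A: A five-membered ring holds S9, C1, C3, C7 and C6. S9 carries two oxygens, a double bond joins C3 and C7, and the tolyl group stands on C7. C1 and C6 are the methylene carbons bound to sulfur. C1-S9 and C6-S9 break, and sulfur dioxide leaves. In the diene, C1-C3 and C7-C6 each rise to a double bond, and C3-C7 drops to a single bond. The step drawn here, read from left to right, is a cheletropic loss of sulfur dioxide from a 3-sulfolene to a diene.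

B: What did the forecaster make of the climb?

A: It reasoned that the electrons of the two breaking bonds would relocate into the new double bonds in one motion. The forecaster expected the barrier to be set by the cost of stretching two carbon-sulfur bonds partway. It reasoned that diene conjugation and the freed sulfur dioxide would pay that cost back only afterwards.

B: And the saddle point it pictured?

A: The forecaster reasoned that the tolyl group would favour allylic character on the C6 side (probably a mistake, since the group stands on the middle carbon of that allyl unit and conjugates better with the one on the C1 side), so it expected C6-S9 to stretch further than C1-S9. Both bonds should be stretched well beyond their normal length. That should place the transition state near the middle of the path.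

B: Then to the computed structures. Where do the two bonds begin?

A: The ring opens the path with a C1-S9 distance of 1.84 Å at the reactant end of the path and a C6-S9 distance of 1.84 Å.

B: And at the saddle point, the bond at C1?

A: The optimised structure has a C1-S9 distance of 2.45 Å at the transition state, and the forecast of 2.32 Å for C1-S9 is 0.13 Å shorter than the calculated value and counts as a hit.

B: The bond at C6?

A: That one stands at a C6-S9 distance of 2.14 Å. The forecast of 2.42 Å for C6-S9 is 0.28 Å longer than the calculated value. Side by side, C6-S9 at the transition state, 2.14 Å, is shorter than C1-S9, 2.45 Å. The forecast that C6-S9 would stretch further than C1-S9 does not hold.

B: How far have the breaking bonds come?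

A: Bond orders are Wiberg bond orders in the IAO basis and charges are IAO charges. The saddle point carries C1-S9 with a bond order of 0.28 at the transition state and C6-S9 with a bond order of 0.45. The carbon frame at that point has C1-C3 with a bond order of 1.45, C7-C6 with a bond order of 1.27 and C3-C7 with a bond order of 1.42. C1-S9 stands at 63% of its change in bond order, and C6-S9 stands at 43% of its change in bond order. On average the two breaking bonds stand at 53% of their change in bond order, and the calculation adds a synchronicity of 0.81 at the transition state.

B: So where on the path does the saddle point stand?

A: The blind forecast that the transition state would be central holds: the saddle point is central.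

B: What happens to the charges on the atoms involved?

A: S9 shows a charge of 1.92 e on S9 at the reactant end of the path beside a charge of 1.53 e on S9 at the transition state. C1 shows a charge of -0.44 e on C1 at the reactant end of the path beside a charge of -0.30 e on C1 at the transition state. C6 shows a charge of -0.45 e on C6 at the reactant end of the path beside a charge of -0.36 e on C6 at the transition state.

B: Now the energies. What is the convention?

A: Energies are given in electronic energy with zero-point energy at B3LYP-D3(BJ)/def2-SVP in the gas phase, unless something else is named, and a barrier is counted from the minimum at the reactant end of the path. The balance of the step is a -1.3 kcal/mol reaction energy in electronic energy with zero-point energy between the minima at the two ends of the path at B3LYP-D3(BJ)/def2-SVP in the gas phase.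

B: How high is the climb on other levels?

A: One entry is a barrier in electronic energy with zero-point energy above the minimum at the reactant end of the path at B3LYP-D3(BJ)/6-31G(d)//B3LYP-D3(BJ)/def2-SVP in the gas phase that comes to 20.7 kcal/mol. Next comes a barrier in electronic energy with zero-point energy above the minimum at the reactant end of the path at PBE0-D3(BJ)/def2-SVP//B3LYP-D3(BJ)/def2-SVP in the gas phase that comes to 25.5 kcal/mol. Then there is a barrier in electronic energy with zero-point energy above the minimum at the reactant end of the path at ωB97X-D/6-311+G(d,p)//B3LYP-D3(BJ)/def2-SVP in the gas phase that comes to 27.4 kcal/mol.

B: And with a continuum around the molecule?

A: Going from the gas phase to the SMD (solvation model based on density) continuum model of acetonitrile at B3LYP-D3(BJ)/def2-SVP, in electronic energy, raises the barrier, counted from the reactant at its lowest located minimum, by 1.4 kcal/mol. For the other medium, going from the gas phase to the SMD (solvation model based on density) continuum model of toluene at B3LYP-D3(BJ)/def2-SVP, in electronic energy, moves the barrier, counted from the reactant at its lowest located minimum, by 0.9 kcal/mol, which counts as about the same.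

B: And the reference figure?

A: That figure is a barrier in electronic energy with zero-point energy above the minimum at the reactant end of the path at B3LYP-D3(BJ)/def2-SVP in the gas phase that comes to 18.1 kcal/mol. The blind forecast of 33.0 kcal/mol for the barrier in electronic energy with zero-point energy above the minimum at the reactant end of the path at B3LYP-D3(BJ)/def2-SVP in the gas phase lies 14.9 kcal/mol over the calculated value. B3LYP-D3(BJ)/def2-SVP puts this step's reaction energy too low: on the same geometries ωB97M-V/def2-TZVP gives +11.8 kcal/mol with zero-point energy. With zero-point energy the step is therefore uphill, not downhill. For steps of this kind ωB97M-V/def2-TZVP puts the barrier about 5 kcal/mol higher than ωB97X-D/6-311+G(d,p) does.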